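`C[C:3](=O)[C:6](C)=[C:5](N)[NH2:2]`

A: What stays the same in both reactions: an acetyl group whose carbonyl carbon is C3, bonded to C6; C6 doubly bonded to C5; C5 carrying two amino groups, one of them with N2. The products are an amide, `C[C:3]([NH2:2])=O`, and an aminoalkyne.

B: Which bonds change between the drawn reactant and the drawn products?

A: C3-N2 forms, C3-C6 breaks, C5-N2 breaks. The four atoms C3, C6, C5 and N2 make up a four-membered ring at the saddle point. For the methyl member the whole step is `C[C:3](=O)[C:6](C)=[C:5](N)[NH2:2]>>C[C:3](=O)[NH2:2].C[C:6]#[C:5]N`.

B: And the one change?

A: The group on C6. In `C[C:3](=O)[C:6](C)=[C:5](N)[NH2:2]` it is a methyl group, in `C[C:3](=O)[CH:6]=[C:5](N)[NH2:2]` a hydrogen. C6 is itself a reacting atom: it is one partner of the breaking bond C3-C6.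

B: Then the open questions. How high is each barrier? How far has each bond come at each saddle point? What charge sits on C6?

A: A convention comes in here: unless something else is named, an energy here is an electronic energy at B3LYP-D3/TZVP in the gas phase, and a barrier is counted from the reactant as the data set optimised it on its own. The energies are the RGD1 data set's own, at B3LYP-D3/TZVP; the set assigned each saddle point to its reaction with a trained classifier and reports no path followed from any of them at a DFT level; bond orders and charges are ours, at B3LYP-D3(BJ)/def2-SVP on the data set's geometries.

B: Now the barriers.

A: The calculation gives a clear answer: from the hydrogen member to the methyl member the barrier in electronic energy at B3LYP-D3/TZVP in the gas phase (above the reactant as the data set optimised it on its own) goes down by 9.1 kcal/mol, from 90.1 kcal/mol to 81.0 kcal/mol.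

B: The varied group stands on C6. The bond to ask about next is C3-C6.

A: A word on the measures: bond orders are Wiberg bond orders in the IAO basis and charges are IAO charges, at B3LYP-D3(BJ)/def2-SVP on the data set's geometries. Against the new bond, C3-N2 is further along than C3-C6 at the transition state of the methyl member, and at the transition state of the hydrogen member, C3-N2 is further along than C3-C6.

B: And against the other breaking bond, C5-N2?

A: Here at the transition state of the methyl member, C3-C6 is less advanced than C5-N2, and C5-N2 is further along than C3-C6 at the transition state of the hydrogen member.

B: Do the shares themselves differ between the members?

A: Set side by side, the two members are about the same in the share of its change in bond order that C3-N2 has made, the share of its change in bond order that C3-C6 has made, the share of its change in bond order that C5-N2 has made, the charge on C3 and the charge on N2, all at the transition state.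

B: Where does each saddle point lie between its two sides?

A: By the calculation, the transition state is central in both members.

B: That leaves the atom that carries the varied group. What charge does it hold?

A: On that atom, the charge on C6 at the transition state of the hydrogen member, -0.18 e, is more negative than that at the transition state of the methyl member, -0.01 e.

B: And its neighbour across the multiple bond?

A: The calculation puts a charge of 0.16 e on C5 at the transition state of the methyl member, and for the other reaction a charge of 0.18 e on C5 at the transition state of the hydrogen member.

B: What about the product side, with `CC#CN` in one case and `C#CN` in the other?

A: For the two sides the calculation finds that the reaction energy in electronic energy at B3LYP-D3/TZVP in the gas phase (between the molecules of the two sides, each as the data set optimised it on its own) for the methyl member, 39.7 kcal/mol, is lower than that for the hydrogen member, 46.1 kcal/mol.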